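I start at the reactant end of the path, where every bond is still as drawn. The reaction runs like this: `C1CC[S:9]C1.CC[S@@+:6](C)[CH3:5]>>C1CC[S+:9]([CH3:5])C1.CC[S:6]C`. The step drawn here, read from left to right, is a bimolecular transfer of an alkyl group from an onium salt to a sulfide.

Now the left side, atom by atom. The neutral partner is a five-membered ring of four carbons and one sulfur. That sulfur is S9. It has two ring carbons as neighbours and carries no formal charge. The other partner is a cation. Its positive charge sits on S6. S6 holds three carbon groups: an ethyl group, a methyl group and a second methyl group whose carbon is C5.

Now the right side. The ring sulfur S9 holds C5 and carries the positive charge. S6 has kept its ethyl group and its other methyl group and is neutral. I compare the two sides and commit to the list. S9-C5 forms. C5-S6 breaks. The ring stays a ring, and the ethyl group stays on S6. So the step lives on three atoms: S9, C5 and S6.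

Three things are open: where the transition state lies on the path, how far the two bonds have changed there, and how high the barrier is. Before I follow the path, I fix what my numbers mean. The level is B3LYP-D3(BJ)/ma-def2-SVP (with p functions on hydrogen) in a conductor-like polarizable continuum model of acetonitrile and the energies are given in electronic energy, unless something else is named; a barrier is counted from the complex of the two partners; the geometries were optimised in that medium too. By bond order is meant the Wiberg bond order in the IAO basis.

I go to the start of the stretch and look at S9, C5 and S6. 4% into the stretch of the path in which the bonds change, the electronic energy at B3LYP-D3(BJ)/ma-def2-SVP (with p functions on hydrogen) in a conductor-like polarizable continuum model of acetonitrile stands at 7.6 kcal/mol above the complex of the two partners; S9-C5 is 2.83 Å long (bond order 0.06), C5-S6 is 1.91 Å long (0.91).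

I keep my eye on C5. Where does the transition state lie? The transition state lies at 51% of the stretch of the path in which the bonds change. There I look at S9-C5 and C5-S6 again. 51% into the stretch of the path in which the bonds change, the electronic energy at B3LYP-D3(BJ)/ma-def2-SVP (with p functions on hydrogen) in a conductor-like polarizable continuum model of acetonitrile stands at 22.6 kcal/mol above the complex of the two partners; S9-C5 is 2.38 Å long (bond order 0.46), C5-S6 is 2.38 Å long (0.46).

The point at 51% of that stretch is not the path's end: its energy stands 23.0 kcal/mol above the minimum at the product end of the path. The calculation gives a reaction energy of -0.4 kcal/mol in electronic energy between the minima at the two ends of the path at B3LYP-D3(BJ)/ma-def2-SVP (with p functions on hydrogen) in a conductor-like polarizable continuum model of acetonitrile. How far have S9-C5 and C5-S6 changed at the transition state? The two forming and breaking bonds have made 50% of their change in bond order at the transition state, on average: by that measure (under 40% early, over 60% late) it is central; where it lies on the way, in per cent of the stretch, is another measure. Along the path the bonds change in one stage.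

That leaves my last question. How high is the barrier? The climb to the transition state comes out as a 22.6 kcal/mol barrier in electronic energy above the complex of the two partners at B3LYP-D3(BJ)/ma-def2-SVP (with p functions on hydrogen) in a conductor-like polarizable continuum model of acetonitrile. Beside it stands a 28.8 kcal/mol barrier in electronic energy above the complex of the two partners at ωB97M-V/def2-TZVP//B3LYP-D3(BJ)/ma-def2-SVP (with p functions on hydrogen) in a conductor-like polarizable continuum model of acetonitrile.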